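On the board we have `C1=C(C(=O)O)C[C@H](N)[C@H]([C@@H]1[N:4]1CCCCCC1)NC(C)=O.C([CH2:7][Br:6])=C>>O=C(O)C1C[C@@H]([C@@H](NC(C)=O)[C@@H](C=1)[N+:4]1([CH2:7]C=C)CCCCCC1)N.[Br-:6]`. The substrate holds a saturated seven-membered ring and a six-membered ring with one carbon-carbon double bond, and that second ring bears a carboxylic acid group on the double bond. N4 is the nitrogen of the saturated ring. Its third substituent is a carbon of the unsaturated ring, and that carbon has an alkene carbon on one side and the carbon with the acetylamino group on the other. In the allyl bromide, C7 bears Br6 and a vinyl group. In the product, N4 carries four carbons and a formal positive charge, and Br6 stands as bromide.

As drawn, the step is a halide displacement at carbon by a tertiary amine. Between the two sides, N4-C7 forms and C7-Br6 breaks. How high is the barrier for these two bond changes? Which kind of energy do we quote, and from which zero do we count?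

For a first figure, gas-phase electronic energy is meant, counted from the separated molecules, except where stated. Behind both energies and geometries stands the neural network potential OrbMol v2. This step has a barrier of 18.6 kcal/mol in electronic energy above the isolated molecules. The barrier is that of a single starting conformer.

We go on to free energy. The treatment of low modes after Grimme gives each vibration an entropy between that of a harmonic oscillator and that of a free rotor, the softer vibrations lying closer to the rotor, while zero-point energy and enthalpy stay harmonic. With that treatment this step has a barrier of 34.6 kcal/mol in free energy (298 K and 1 atm, low modes after Grimme) above the separate molecules. The barrier counted from the separate molecules climbs by 16.0 kcal/mol as free energy is used instead of electronic energy.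

Now the zero. The substrate and the allyl bromide can stand apart, or they can stand as one bound unit at a minimum of their own. For the second choice the step has a barrier of 26.9 kcal/mol in electronic energy above the partners' complex. The electronic barrier is 8.3 kcal/mol higher from the complex of the two partners than from the separated molecules. The free-energy counterpart is a barrier of 29.2 kcal/mol in free energy above the two partners' complex. The potential approximates ωB97M-V with def2-TZVPD.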